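Notes for later on this one step: `C[C@H:7](c1ncco1)[OH:8].FC[CH:3]=[O:5]>>C[C:7](c1ncco1)=[O:8].FC[CH2:3][OH:5]`.

Seeing these structures, the forecaster thought that H7 would cross from C7 to C3 as a hydride, while H8 would cross from O8 to O5 as a proton. The step drawn here, read from left to right, is an uncatalysed transfer of two hydrogens from an alcohol to a carbonyl group. Partner A is `C[C@@H:7]([OH:8])c1ncco1`, which bears H8, H7, C7 and O8, and partner B is `[O:5]=[CH:3]CF`, which bears C3 and O5. In partner A, C7 carries a methyl group, an oxazolyl ring, O8 and H7. In partner B, C3 carries a fluoromethyl group and the doubly bonded O5. As drawn, H7-C3 and H8-O5 form, and H7-C7 and O8-H8 break. C7-O8 rises to a double bond and C3-O5 drops to a single bond.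

The forecaster reasoned that the fluorine should make C3 a readier acceptor of the hydride. The forecaster argued that the same fluorine should draw electron density from O5, so the arrival of H8 on O5 should trail the hydride. The forecaster reasoned that partial charge separation and the lack of any outside activation should set the height of the barrier. The fluorinated acceptor should then pull that barrier down somewhat. For the geometry, the forecaster expected H7-C7 to be stretched roughly midway at the transition state. O8-H8 should trail and be stretched only moderately. The forecaster expected the exchange of a secondary alcohol and an aldehyde for a ketone and a primary alcohol to release a modest amount of energy. From this the forecaster concluded that the transition state should be central.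

Now to the calculation, energies first: unless something else is named, an energy here is an electronic energy at ωB97M-V/def2-TZVP on geometries from B3LYP-D3(BJ)/def2-SVP in the gas phase and a barrier is counted from the complex of the two partners. How is the climb built up from the separated molecules? The 42.6 kcal/mol of electronic energy to distort partner A, the 14.2 kcal/mol of electronic energy to distort partner B and the electronic interaction energy of -40.7 kcal/mol between them add up to the barrier of 16.1 kcal/mol in electronic energy above the separated molecules at B3LYP-D3(BJ)/def2-SVP in the gas phase. The height to remember for this step is a 32.6 kcal/mol barrier at ωB97M-V/def2-TZVP//B3LYP-D3(BJ)/def2-SVP in the gas phase, in electronic energy, above the complex of the two partners. The blind forecast of 32.0 kcal/mol for the barrier in electronic energy above the complex of the two partners at ωB97M-V/def2-TZVP//B3LYP-D3(BJ)/def2-SVP in the gas phase came out 0.6 kcal/mol too low, which counts as a hit. The whole step carries a reaction energy of -5.1 kcal/mol at ωB97M-V/def2-TZVP//B3LYP-D3(BJ)/def2-SVP in the gas phase, in electronic energy, between the minima at the two ends of the path.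

Geometry next, starting with the bond that H7 leaves. The path opens with H7-C7 measuring 1.11 Å at the reactant end of the path, and the saddle point has H7-C7 measuring 1.38 Å at the transition state. The forecast of 1.38 Å for H7-C7 came out exactly right, which counts as a hit. The hydroxyl group of partner A comes next, with O8-H8 measuring 0.97 Å at the reactant end of the path and then O8-H8 measuring 1.13 Å at the transition state. The forecast of 1.15 Å for O8-H8 came out 0.02 Å too long, which counts as a hit. On the side of partner B, the saddle point has H7-C3 measuring 1.32 Å and H8-O5 measuring 1.27 Å. The finished product has H7-C3 measuring 1.11 Å at the product end of the path and H8-O5 measuring 0.97 Å.

What does the motion across the saddle point look like? The optimised structure has a single imaginary frequency of 1369i cm-1, and the path runs in one stage. Within that mode, H7-C7 makes up 27% of the stretching of the four forming and breaking bonds in the imaginary mode, and O8-H8 makes up 23% of the stretching of the four forming and breaking bonds in the imaginary mode. For the other pair, H7-C3 makes up 22% of the stretching of the four forming and breaking bonds in the imaginary mode, and H8-O5 makes up 28% of the stretching of the four forming and breaking bonds in the imaginary mode.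

Charges are IAO charges and bond orders are Wiberg bond orders in the IAO basis, at B3LYP-D3(BJ)/def2-SVP. Within partner A, the bond order of O8-H8 at the transition state, 0.51, is larger than that of H7-C7, 0.42. Between the two partners' new contacts, the bond order of H7-C3 at the transition state, 0.48, is larger than that of H8-O5, 0.36. The two carbon-oxygen bonds appear as C7-O8 with a bond order of 1.26 at the transition state and C3-O5 with a bond order of 1.34.

Now the progress of the bonds around H7: H7-C7 stands at 54% of its change in bond order, and H7-C3 stands at 51% of its change in bond order. At the transition state, H7-C7 and H7-C3 are about equally far along. Around H8, O8-H8 stands at 38% of its change in bond order at the transition state, and H8-O5 stands at 38% of its change in bond order. At the transition state, H8-O5 and O8-H8 are about equally far along. The four forming and breaking bonds have made 45% of their change in bond order on average at the transition state, and the structure has a synchronicity of 0.89 at the transition state. The blind forecast that the transition state would be central holds: this is a central transition state.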